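Start at the reactant end of the path, with the two partners apart on the page and every bond as drawn. Write the step out with labels on the reacting atoms, and keep it in front of you: `FC(F)[C:7]#[N+:3][S-:4].C[CH:6]=[O:2]>>C[C@@H:6]1[C:7](C(F)F)=[N:3][S:4][O:2]1`

The step drawn here, read from left to right, is a 1,3-dipolar cycloaddition of a nitrile sulfide to a carbonyl group. This way round is computed here as a rival to the other one; whether partners of these two kinds take it in an experiment is not said here.

Now read the structures with me, starting on the left. In `FC(F)[C:7]#[N+:3][S-:4]` the difluoromethyl group sits on C7, C7 is triply bonded to N3, and N3 is bonded to S4. N3 carries a formal plus charge, S4 a formal minus charge, and S4 has no other neighbour. In `C[CH:6]=[O:2]` you find C6 with a methyl group and a hydrogen, double-bonded to O2.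

Turn to the right side of the arrow. You meet a five-membered ring, `C[C@@H:6]1[C:7](C(F)F)=[N:3][S:4][O:2]1`. Walk round it and you pass C6, C7, N3, S4 and O2, and then you are back at C6. The methyl group has stayed on C6, the difluoromethyl group on C7. Two bonds form: C7-C6 joins the two carbons, and S4-O2 joins the sulfur of one partner to the oxygen of the other. As drawn, C7-N3 is triple on the left and double on the right, and C6-O2 is double on the left and single on the right.

For what lies between the two ends you need the calculation. Unless something else is named, an energy here is an electronic energy at B3LYP-D3(BJ)/def2-SVP in the gas phase, and a barrier is counted from the complex of the two partners. By bond order is meant the Wiberg bond order in the IAO basis, by charge the IAO charge.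

How far from C6 does C7 stand on the climb, and how far from O2 does S4 stand? 25% into the stretch of the path in which the bonds change, the electronic energy at B3LYP-D3(BJ)/def2-SVP in the gas phase stands at 12.9 kcal/mol above the complex of the two partners; C7-C6 is 2.27 Å long (bond order 0.17), S4-O2 is 2.61 Å long (0.11).

Where does the transition state lie? The transition state comes at 44% of the stretch of the path in which the bonds change.

And how far have the bond changes come there? Judged by how far the bond changes have come at the transition state, 37% on average (under 40% early, over 60% late), the transition state is early; the per cent of the stretch says where it lies on the way, which is another measure.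

How high is that saddle point? The calculation gives a barrier in electronic energy above the complex of the two partners at B3LYP-D3(BJ)/def2-SVP in the gas phase that comes to 16.4 kcal/mol. Beside it stands a barrier in electronic energy above the complex of the two partners at ωB97M-V/def2-TZVP//B3LYP-D3(BJ)/def2-SVP in the gas phase that comes to 18.8 kcal/mol.

The path runs in one stage.

Now turn to the far side of the saddle point and keep your eye on the same two pairs of atoms. What do C7-C6 and S4-O2 look like there? 99% into the stretch of the path in which the bonds change, the electronic energy at B3LYP-D3(BJ)/def2-SVP in the gas phase stands at 9.7 kcal/mol below the complex of the two partners; C7-C6 is 1.54 Å long (bond order 0.95), S4-O2 is 1.94 Å long (0.78).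

At 99% of that stretch the path is not yet at its end: the energy there lies 7.3 kcal/mol above the minimum at the product end of the path. The step has a -17.0 kcal/mol reaction energy in electronic energy between the minima at the two ends of the path at B3LYP-D3(BJ)/def2-SVP in the gas phase. With the geometries unchanged, a better level, ωB97M-V/def2-TZVP, gives this step a reaction energy of -30.6 kcal/mol.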